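The bond that forms and the bond that breaks come first, and we write them under the step itself: `[Pd+:4]([c:6]1sc(cc1OC)/C=C/S(=O)(=O)N1CC(=O)N(CC1)Cc1nc2cc[nH]cc-2c1)(<-[P:3](C)(C)C)<-[OH:1][B-:2](O)([c:5]1sccc1)O>>[Pd:4]([c:6]1sc(cc1OC)/C=C/S(=O)(=O)N1CC(=O)N(CC1)Cc1cc2-c(n1)cc[nH]c2)(<-[OH:1][B:2](O)O)([c:5]1cccs1)<-[P:3](C)(C)C` Pd4-C5 forms and C5-B2 breaks. Energies and coordinates were obtained with a neural network potential named OrbMol v2. Now we read the left side of the arrow. Pd4 holds a thiophene ring through C6, and that ring carries a methoxy group and an alkenyl sulfonyl chain. The chain runs into a piperazinone, whose amide nitrogen holds a methylene link to a fused pair of rings with two nitrogens. Pd4 carries trimethylphosphine through P3. The third contact on Pd4 is O1, a hydroxy oxygen that also sits on B2. Besides O1, B2 carries two further hydroxy groups and a second thiophene ring through C5. That second ring is the group that moves. On the right of the arrow, Pd4 holds two thiophene rings, and boric acid hangs from it through O1. The step is a transmetalation from a bound boronate. Where does C5 sit before anything happens? The drawing leaves it out, but C5 bridges B2 and Pd4 from the start. Which groups face each other around Pd4 as the ring crosses over? Around Pd4, C5 faces P3 and O1 faces C6 at the top of the barrier. How far has the transfer gone at that point? At the top of the barrier Pd4-C5 reads 2.12 Å; it is 2.34 Å in the starting form and 2.05 Å in the final form. C5-B2 is 1.65 Å in the starting form and 2.18 Å at the top of the barrier. The angle Pd4-C5-B2 runs from 84° in the starting form to 75° at the top of the barrier. What happens to the oxygens around boron as its carbon leaves? The sum of the three oxygen-boron-oxygen angles at B2 goes from 330° in the starting form to 348° at the top of the barrier and to 360° in the final form. And does the contact through O1 hold during the crossing? In the starting form Pd4-O1 is 2.15 Å, at the top of the barrier 2.17 Å. The angle C6-Pd4-O1 is 173° in the starting form, 164° at the top of the barrier and 170° in the final form. We turn to the energies. Gas-phase electronic energy is meant, counted from the first minimum, if nothing else is said. The crossing costs us a barrier of 10.8 kcal/mol in electronic energy. A single initial conformer lies behind the barrier. On the free energy scale we write 11.6 kcal/mol as the free energy of activation at 298 K (low modes after Grimme). The potential imitates ωB97M-V with def2-TZVPD. The end lies 4.2 kcal/mol below the start in electronic energy. The free energy of the step at 298 K comes to -3.9 kcal/mol. Our last entry on the board is a return barrier of 15.0 kcal/mol in electronic energy. This is one step of the cycle, from a complex treated as already formed.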